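Note to self on the diazomethane addition: read the drawings before anything else. `[CH2:7]=[N+:5]=[N-:3]` is a three-atom chain. C7 is the carbon end with two hydrogens, N5 is the central nitrogen, and N3 is the terminal nitrogen, bare of hydrogens. The partner `[CH2:8]=[C:6](C)COC` has its double bond between C6 and C8. C6 carries a methyl group and a methoxymethyl group, and C8 is a bare methylene end. The ether oxygen stands one carbon away from C6, so neither alkene carbon bears a heteroatom directly.

Either end of the chain can go to either alkene carbon, and that is the fork. Each way closes a ring of five atoms holding C7, N5, N3, C6 and C8. The two rings differ in what stands next to the substituted carbon.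

On the substituted carbon at carbon path, C7-C6 forms and N3-C8 forms: `[CH2:7]=[N+:5]=[N-:3].COC[C:6](C)=[CH2:8]>>COC[C@:6]1(C)[CH2:7][N:5]=[N:3][CH2:8]1`. Its ring is `COC[C:6]1(C)[CH2:7][N:5]=[N:3][CH2:8]1`, where C6 is bonded to C7 and C8. On the substituted carbon at nitrogen path, C7-C8 forms and N3-C6 forms: `[CH2:7]=[N+:5]=[N-:3].COC[C:6](C)=[CH2:8]>>COC[C@:6]1(C)[N:3]=[N:5][CH2:7][CH2:8]1`. Its ring is `COC[C@@:6]1(C)[CH2:8][CH2:7][N:5]=[N:3]1`, where C6 is bonded to N3 and C8. On both paths C6-C8 drops to a single bond and C7-N5 drops to a single bond.

From the structures alone the forecaster reasoned that the alkene's occupied orbital and the dipole's empty orbital would make the decisive pair. It thought that the alkene's orbital would have its larger lobe on C8, and it thought that the dipole's orbital would be largest on C7. The forecaster argued that pairing the two large lobes would bond C7 to C8 and N3 to C6. It also reasoned that the slender terminal nitrogen would reach C6 at small cost, while it expected that C7 with its two hydrogens would raise the barrier on arriving at C6. The methoxymethyl group was thought to be too mild to reverse either argument. The forecaster judged that the alkene would be only weakly polarised, and it expected a gap made of that electronic preference plus a further term from the groups on C6. The forecaster expected that the substituted carbon at nitrogen path would have the lower barrier.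

Energies are given in electronic energy at ωB97M-V/def2-TZVP//B3LYP-D3(BJ)/def2-SVP in the gas phase, unless something else is named, and a barrier is counted from the separated molecules. As for the order of the two paths, the blind forecast that the substituted carbon at nitrogen path would have the lower barrier holds: the barrier in electronic energy above the separated molecules at ωB97M-V/def2-TZVP//B3LYP-D3(BJ)/def2-SVP in the gas phase on the substituted carbon at carbon path, 18.8 kcal/mol, is higher than that on the substituted carbon at nitrogen path, 17.0 kcal/mol. The blind forecast of 2.5 kcal/mol for the gap by which the substituted carbon at nitrogen path would lie below the other, both barriers taken in electronic energy above the separated molecules at ωB97M-V/def2-TZVP//B3LYP-D3(BJ)/def2-SVP in the gas phase, came out 0.7 kcal/mol too large, which counts as a hit.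

Between the two saddle points, the barrier in electronic energy above the separated molecules at ωB97M-V/def2-TZVP//B3LYP-D3(BJ)/def2-SVP in the gas phase of the substituted carbon at carbon path lies 1.8 kcal/mol above that of the substituted carbon at nitrogen path. The substituted carbon at nitrogen path is favoured over the substituted carbon at carbon path, of the paths computed.

Now to the structures behind those barriers, each a ring of five reacting atoms. The bond orders are of Wiberg's kind, in the IAO basis and the charges are IAO charges, at B3LYP-D3(BJ)/def2-SVP. The optimised structures show 2.23 Å for C7-C6 and 2.28 Å for N3-C8 at the transition state of the substituted carbon at carbon path, and 2.23 Å for C7-C8 and 2.33 Å for N3-C6 at the transition state of the substituted carbon at nitrogen path. Here C7-C6 and N3-C8 are about equally far along at the transition state of the substituted carbon at carbon path. The transition state is early in both paths.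

Charges next, starting from the dipole. The two paths are about the same in the charge on C7 and the charge on N3, all at the transition state. Now the two alkene carbons. One saddle point has a charge of 0.00 e on C6 at the transition state of the substituted carbon at carbon path and a charge of -0.32 e on C8. The rival one has a charge of -0.30 e on C8 at the transition state of the substituted carbon at nitrogen path and a charge of -0.02 e on C6.

Beyond the saddle points stand the two rings drawn above, and for them the reaction energy in electronic energy between the separate, relaxed molecules of the two sides at ωB97M-V/def2-TZVP//B3LYP-D3(BJ)/def2-SVP in the gas phase on the substituted carbon at carbon path, -38.4 kcal/mol, is higher than that on the substituted carbon at nitrogen path, -41.4 kcal/mol. Finally, for the level behind the geometries, the barrier in electronic energy above the separated molecules at B3LYP-D3(BJ)/def2-SVP in the gas phase on the substituted carbon at carbon path, 15.1 kcal/mol, is higher than that on the substituted carbon at nitrogen path, 13.1 kcal/mol.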